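`C[Si](C)(C)O/[CH:1]=[CH:4]/[CH2:3][O:8][CH:6]=[CH2:9]`

Notes to self on the bookkeeping for this rearrangement. C9-C1 forms and O8-C3 breaks, all in the same step. Around them the drawn structures shift their double bonds: C6-O8 rises to a double bond, C3-C4 rises to a double bond, C9-C6 drops to a single bond, and C4-C1 drops to a single bond. The starting material is `C[Si](C)(C)O/[CH:1]=[CH:4]/[CH2:3][O:8][CH:6]=[CH2:9]`, an allyl vinyl ether whose allyl part carries a trimethylsilyloxy group on C1. The product is `C[Si](C)(C)O[C@@H:1]([CH2:9][CH:6]=[O:8])[CH:4]=[CH2:3]`, where C1 has become a stereocentre that holds the silyloxy group, the vinyl group made of C4 and C3, and the methylene C9 leading to the aldehyde at C6.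

At the saddle point the reacting atoms C1, C4, C3, O8, C6 and C9 form a ring of six atoms, and the calculation finds it as a chair.

Questions to keep in mind. How high is the barrier at the level that produced the geometries? What do the other levels give as single points on those same structures, and which way does each shift go?

Convention for everything below: the level is B3LYP-D3(BJ)/def2-SVP in the gas phase and the energies are given in electronic energy, unless something else is named; a barrier is counted from the reactant at its lowest located minimum.

With the geometry's own level the step has a barrier of 25.7 kcal/mol in electronic energy above the reactant at its lowest located minimum at B3LYP-D3(BJ)/def2-SVP in the gas phase. The accompanying energy balance is a -16.5 kcal/mol reaction energy in electronic energy between the separate, relaxed molecules of the two sides at B3LYP-D3(BJ)/def2-SVP in the gas phase.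

Next, the level with the same functional name in it. The single points yield a barrier of 30.0 kcal/mol in electronic energy above the reactant at its lowest located minimum at B3LYP/6-31G(d)//B3LYP-D3(BJ)/def2-SVP in the gas phase. In electronic energy in the gas phase, the change from B3LYP-D3(BJ)/def2-SVP to B3LYP/6-31G(d)//B3LYP-D3(BJ)/def2-SVP raises the barrier, counted from the reactant at its lowest located minimum, by 4.3 kcal/mol. For the two sides of the step I get a -12.8 kcal/mol reaction energy in electronic energy between the separate, relaxed molecules of the two sides at B3LYP/6-31G(d)//B3LYP-D3(BJ)/def2-SVP in the gas phase.

Now the three levels that share the triple-zeta basis set, taken one by one. The first of them comes out with a barrier of 28.8 kcal/mol in electronic energy above the reactant at its lowest located minimum at PBE0-D3(BJ)/def2-TZVP//B3LYP-D3(BJ)/def2-SVP in the gas phase. In electronic energy in the gas phase, the change from B3LYP-D3(BJ)/def2-SVP to PBE0-D3(BJ)/def2-TZVP//B3LYP-D3(BJ)/def2-SVP raises the barrier, counted from the reactant at its lowest located minimum, by 3.0 kcal/mol. Its energy balance is a -14.5 kcal/mol reaction energy in electronic energy between the separate, relaxed molecules of the two sides at PBE0-D3(BJ)/def2-TZVP//B3LYP-D3(BJ)/def2-SVP in the gas phase.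

The second one has a barrier of 33.6 kcal/mol in electronic energy above the reactant at its lowest located minimum at M06-2X/def2-TZVP//B3LYP-D3(BJ)/def2-SVP in the gas phase. In electronic energy in the gas phase, the change from B3LYP-D3(BJ)/def2-SVP to M06-2X/def2-TZVP//B3LYP-D3(BJ)/def2-SVP raises the barrier, counted from the reactant at its lowest located minimum, by 7.8 kcal/mol. Here the step shows a -13.9 kcal/mol reaction energy in electronic energy between the separate, relaxed molecules of the two sides at M06-2X/def2-TZVP//B3LYP-D3(BJ)/def2-SVP in the gas phase.

The third one lands on a barrier of 32.5 kcal/mol in electronic energy above the reactant at its lowest located minimum at ωB97M-V/def2-TZVP//B3LYP-D3(BJ)/def2-SVP in the gas phase. In electronic energy in the gas phase, the change from B3LYP-D3(BJ)/def2-SVP to ωB97M-V/def2-TZVP//B3LYP-D3(BJ)/def2-SVP raises the barrier, counted from the reactant at its lowest located minimum, by 6.8 kcal/mol. To close the set, the computed balance is a -16.4 kcal/mol reaction energy in electronic energy between the separate, relaxed molecules of the two sides at ωB97M-V/def2-TZVP//B3LYP-D3(BJ)/def2-SVP in the gas phase.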